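`C[N:8](C)[C:4]CC(F)(F)F.C[SiH3:9]`

Notes on this step, for later. As drawn, C4 carries only two groups: the dimethylamino group through N8 and a trifluoroethyl group. It has no hydrogen on it yet. Si9 sits in the silane partner and carries a methyl group, two further hydrogens and H9. The whole step: `C[N:8](C)[C:4]CC(F)(F)F.C[SiH3:9]>>C[N:8](C)[C@H:4](CC(F)(F)F)[SiH2:9]C`.

The step drawn here, read from left to right, is an insertion of a singlet carbene into the Si-H bond of a hydrosilane.

The bond list is short. C4-Si9 forms, C4-H9 forms, and Si9-H9 breaks. C4 starts with two groups and ends with four: N8, the trifluoroethyl group, Si9 and the former H9.

The forecaster reasoned that N8 would feed its lone pair into the empty p orbital of C4, and this should raise the barrier above that of a plain carbene. The trifluoroethyl group was expected to pull some electron density back through the sigma framework and to restore some electrophilic character at C4. H9 was expected to reach the empty p orbital of C4 like a hydride. The lone pair of C4 would then swing around to Si9. The forecaster concluded that C4-H9 should develop before C4-Si9. The forecaster judged that the stabilised carbene should shift the transition state from the very early position of simple carbenes to the middle of the path. Si9 should close in smoothly once H9 has moved, and the forecaster concluded that the path would run in one stage.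

Now the calculation. The level is B3LYP-D3(BJ)/def2-SVP in the gas phase and the energies are given in electronic energy, unless something else is named; a barrier is counted from the complex of the two partners. Also, by bond order is meant the Wiberg bond order in the IAO basis.

Around C4 and the Si9-H9 bond, at 26% of the stretch of the path in which the bonds change the electronic energy at B3LYP-D3(BJ)/def2-SVP in the gas phase is 4.2 kcal/mol above the complex of the two partners, with C4-Si9 at 2.52 Å (bond order 0.22), C4-H9 at 2.37 Å (0.04), Si9-H9 at 1.51 Å (0.89).

Where does the transition state lie? The transition state lies at 70% of the stretch of the path in which the bonds change. The blind forecast that the transition state would be central does not hold: judged by how far the bond changes have come at the transition state, 39% on average (under 40% early, over 60% late), the transition state is early; the per cent of the stretch says where it lies on the way, which is another measure.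

How high is it? The climb comes out as a barrier of 8.9 kcal/mol in electronic energy above the complex of the two partners at ωB97M-V/def2-TZVP//B3LYP-D3(BJ)/def2-SVP in the gas phase. Beside it stands a barrier of 7.9 kcal/mol in electronic energy above the complex of the two partners at B3LYP-D3(BJ)/def2-SVP in the gas phase. The blind forecast of 12.0 kcal/mol for the barrier in electronic energy above the complex of the two partners at B3LYP-D3(BJ)/def2-SVP in the gas phase was 4.1 kcal/mol too high.

Do the bonds change together or one after the other? The blind forecast that C4-H9 would change before C4-Si9 along the path does not hold: along the path C4-Si9 changes before C4-H9. For the two bonds to C4, C4-Si9 reaches half of its change at 64% of the stretch of the path in which the bonds change, and C4-H9 reaches half of its change at 81% of that stretch. Along the path Si9-H9 and C4-H9 change together.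

As for the shape of the path, the blind forecast that the path would run in one stage holds: the path runs in one stage.

Now back to H9, the atom shared by C4-H9 and Si9-H9: at 97% of the stretch of the path in which the bonds change the electronic energy at B3LYP-D3(BJ)/def2-SVP in the gas phase is 17.8 kcal/mol below the complex of the two partners, with C4-Si9 at 1.94 Å (bond order 0.83), C4-H9 at 1.16 Å (0.84), Si9-H9 at 1.98 Å (0.07).

At 97% of that stretch the path is not yet at its end: the energy there lies 30.8 kcal/mol above the minimum at the product end of the path. The calculation gives a -48.6 kcal/mol reaction energy in electronic energy between the minima at the two ends of the path at B3LYP-D3(BJ)/def2-SVP in the gas phase.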